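`N#CCC[CH2:1][C:5](=O)[CH:7]=[N+:4]=[N-:9]`

For the bonds to be made and broken, C1-C7, C1-C5 and C7-N4, look at the reaction as drawn: `N#CCC[CH2:1][C:5](=O)[CH:7]=[N+:4]=[N-:9]>>N#CCC[CH2:1][CH:7]=[C:5]=O.[N:4]#[N:9]`. As drawn, from left to right, this step is a Wolff rearrangement.

The reactant is one open chain. At one end sits the cyano group, and three methylene groups link it to a ketone carbon. C1 is the methylene group next to the ketone: it carries two hydrogens and has C5 as its neighbour. C5 is the carbonyl carbon, with its oxygen, and it bears C1 on one side and C7 on the other. C7 has one hydrogen and carries the diazo group. As drawn, C7 is joined to N4 by a double bond, and N4 is joined to N9 by another. N4 bears the formal plus charge and N9 the formal minus charge, and the molecule as a whole is neutral.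

C1-C5 breaks, and the chain parts from the carbonyl carbon. C1-C7 forms, and the same methylene group now stands on the neighbouring carbon. C7-N4 breaks, and N4 and N9 leave the organic molecule as a unit.

One molecule gives two. In the organic product, C5-C7 rises to a double bond, beside the carbon-oxygen double bond that C5 had from the start. The result is a ketene, with C7 bearing C1 and one hydrogen. The other product is a nitrogen molecule: N4-N9 is a triple bond there, and both formal charges are gone. No bond of the cyano group or of the two methylene groups beyond C1 changes.

Both barriers count from the reactant at its lowest located minimum, at B3LYP-D3(BJ)/def2-SVP in the gas phase, with geometries and harmonic frequencies of that level; in this class one molecule passes through the saddle point. Vibrations keep half a quantum each even at absolute zero: the zero-point energy; its change on the way to the saddle point goes into the barrier. A correction of -3.9 kcal/mol leads from 46.5 kcal/mol in electronic energy to 42.6 kcal/mol with zero-point energy. Over 104 counted reactions of the class: a median of -3.6 kcal/mol, -3.9 kcal/mol to -3.3 kcal/mol for four in five. What to try on a further reaction of the class: take off 3.6 kcal/mol, allow a margin of 0.3 kcal/mol; at least four cases in five stayed inside that. Here: 46.5 kcal/mol less 3.6 kcal/mol leaves 42.9 kcal/mol, against 42.6 kcal/mol computed: 0.3 kcal/mol apart, inside the margin.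

How often such an estimate holds was counted on some computed cases of the class; for further cases it may hold less often.

On the same geometries the more reliable ωB97M-V/def2-TZVP gives this step an electronic barrier of 36.4 kcal/mol.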